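`C[N:3](N)[CH2:6][CH2:8][C:1](=O)O`

Which of the bonds N3-C1, C8-C1, C6-N3 and C6-C8 have to be made, broken or changed in the step `C[N:3](N)[CH2:6][CH2:8][C:1](=O)O>>[CH2:8]=[CH2:6].C[N:3](N)[C:1](=O)O`? A carbon-nitrogen bond forms, a carbon-carbon bond breaks, a carbon-nitrogen bond breaks and a carbon-carbon single bond becomes a double bond: this step and the other members of its class, steps that start from one molecule, taken from two public data sets and computed anew, share this pattern of bonds. The sorting looks at the changing bonds and at which of them share an atom, at nothing beyond in the molecule; the members hold up to 10 non-hydrogen atoms.

The one reactant, `C[N:3](N)[CH2:6][CH2:8][C:1](=O)O`, is a carboxylic acid whose chain of two methylene carbons ends at a nitrogen with three substituents. N3 carries a methyl group, an amino group and the methylene carbon C6. C6 is bonded to the second methylene carbon, C8, and C8 to C1, the carbon of the carboxyl group, which bears a doubly bonded oxygen and a hydroxyl group. N3 and C1 are linked through C6 and C8 alone. In this step N3-C1 forms, C8-C1 breaks, C6-N3 breaks and C6-C8 rises to a double bond. At the saddle point N3, C1, C8 and C6 make up a ring of four atoms. The products are ethene, `[CH2:8]=[CH2:6]`, made of C6 and C8 with their hydrogens, and `C[N:3](N)[C:1](=O)O`, a carbamic acid. The new bond N3-C1 joins the nitrogen directly to the carboxyl carbon: N3 now bears the methyl group, the amino group and C1, and C1 bears N3, the doubly bonded oxygen and the hydroxyl group.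

In this class one molecule passes through the saddle point; its barriers here are measured from the minimum at the reactant end of the path, at B3LYP-D3(BJ)/def2-SVP, on that level's own geometries and harmonic frequencies, the gas ideal at 1 atm, 298.15 K. Three terms lead from the electronic barrier to the free energy of activation: zero-point energy, thermal enthalpy, and minus the temperature times the entropy, each as a change. -1.8 kcal/mol: that is the correction of this step, whose barrier is 64.8 kcal/mol in electronic energy and 63.0 kcal/mol in free energy. 387 of this class's steps give a median correction of -1.9 kcal/mol; their middle four fifths span -3.4 kcal/mol to -0.8 kcal/mol; the step told here lies inside that range. With only the electronic barrier of a further step in hand: take off 1.9 kcal/mol, keep 1.5 kcal/mol as margin; at least four of five counted steps lay inside. On this step the rule predicts 62.9 kcal/mol, the calculation finds 63.0 kcal/mol, 0.1 kcal/mol away, inside the margin.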